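Let us start with what is drawn on the board. One molecule is `N#C[C:3]#[N+:1][O-:4]`: a linear chain in which C3 carries a cyano group on one side and is triply bonded to N1 on the other, and N1, formally positive, holds the formally negative O4. The other molecule is `O=C1C=CC(=O)[CH:9]=[C:8]1Br`: a six-membered ring with two carbonyl groups and two double bonds between carbons. We look at the double bond C8-C9. C8 bears the bromine and sits next to one carbonyl group; C9 bears a hydrogen and sits next to the other carbonyl group.

Now we read the product, `N#C[C:3]1=[N:1][O:4][C@H:9]2C(=O)C=CC(=O)[C@@:8]12Br`. C3-C8 forms and O4-C9 forms. C3-N1 drops to a double bond, and C8-C9 drops to a single bond. C8 keeps its bromine and now has four different neighbours. At the saddle point the reacting atoms C3, N1, O4, C9 and C8 form a ring of five atoms.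

So we come to the questions. How high is the barrier for this one step? How does the number differ when the energy is evaluated again at another level, with the structures left as they were optimised? Before any energy goes on the board we fix our convention: barriers are counted from the separated molecules; unless something else is named they are given in electronic energy, in the gas phase, at B3LYP-D3(BJ)/def2-SVP.

For the geometry's own level we write down a barrier of 12.4 kcal/mol in electronic energy above the separated molecules at B3LYP-D3(BJ)/def2-SVP in the gas phase. Beside it goes a reaction energy of -27.5 kcal/mol in electronic energy between the separate, relaxed molecules of the two sides at B3LYP-D3(BJ)/def2-SVP in the gas phase.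

Next we keep the name of the method and change the basis set, which brings a barrier of 15.1 kcal/mol in electronic energy above the separated molecules at B3LYP-D3(BJ)/def2-TZVP//B3LYP-D3(BJ)/def2-SVP in the gas phase. Against our starting line, in electronic energy in the gas phase, the change from B3LYP-D3(BJ)/def2-SVP to B3LYP-D3(BJ)/def2-TZVP//B3LYP-D3(BJ)/def2-SVP raises the barrier, counted from the separated molecules, by 2.7 kcal/mol. For the two sides of the step we note a reaction energy of -23.8 kcal/mol in electronic energy between the separate, relaxed molecules of the two sides at B3LYP-D3(BJ)/def2-TZVP//B3LYP-D3(BJ)/def2-SVP in the gas phase.

What does the third level on our list say? Here we find a barrier of 20.0 kcal/mol in electronic energy above the separated molecules at M06-2X/def2-TZVP//B3LYP-D3(BJ)/def2-SVP in the gas phase, and with it a reaction energy of -32.1 kcal/mol in electronic energy between the separate, relaxed molecules of the two sides at M06-2X/def2-TZVP//B3LYP-D3(BJ)/def2-SVP in the gas phase. Set against the geometry's own level once again, in electronic energy in the gas phase, the change from B3LYP-D3(BJ)/def2-SVP to M06-2X/def2-TZVP//B3LYP-D3(BJ)/def2-SVP raises the barrier, counted from the separated molecules, by 7.6 kcal/mol. Outside that comparison, ωB97M-V/def2-TZVP, which benchmarks usually find more accurate, gives this step a barrier of 15.5 kcal/mol and a reaction energy of -37.6 kcal/mol on the same geometries.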